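Look at what sits on the reacting atoms in `C[C@H](N[CH:7]=[O:6])[CH2:4][OH:5]>>C[C@H](N[CH2:7][OH:6])[CH:4]=[O:5]`: a formyl group on nitrogen at one side, a hydroxymethyl group at the other, and between them a stereocentre that bears a methyl group. Sorted by what happens to the bonds, this step stands with steps that start from one molecule, from two public data sets, recomputed alike, in which likewise a carbon-hydrogen bond forms, a hydrogen-oxygen bond forms, a carbon-hydrogen bond breaks, a hydrogen-oxygen bond breaks, a carbon-oxygen single bond becomes a double bond and a carbon-oxygen double bond becomes a single bond. Membership goes by the changing bonds and by which of them share an atom, not by what else the molecule bears; the largest member has 10 non-hydrogen atoms. What is your reactant, then? It is a single molecule, an alcohol and a formamide in one. C4 bears two hydrogens and O5, and O5 bears H5. C7 bears one hydrogen, the nitrogen and a double bond to O6. Two atoms stand between C4 and C7: the stereocentre and the nitrogen. Which bonds change? H4 passes from C4 to C7, so C4-H4 breaks and C7-H4 forms. H5 passes from O5 to O6, so O5-H5 breaks and O6-H5 forms. C4-O5 rises to a double bond, and C7-O6 drops to a single bond. Do you need two steps for two hydrogens? No: both transfers belong to this one step, and at the saddle point the reacting atoms C7, H4, C4, O5, H5 and O6 form a ring of six atoms. What is new in the product? C4 is now an aldehyde carbon with one hydrogen, and C7 carries two hydrogens, the nitrogen and the hydroxyl group O6-H5. On geometries from B3LYP-D3(BJ)/def2-SVP throughout: electronic energies in the gas phase, with barriers from the minimum at the reactant end of the path. This step's barrier reads 59.4 kcal/mol at B3LYP-D3(BJ)/def2-SVP and 61.5 kcal/mol at ωB97M-V/def2-TZVP, a move by +2.1 kcal/mol. Over 80 steps of the class, computed alike, that change has a median of +3.2 kcal/mol; its middle eight tenths run from +1.9 kcal/mol to +5.4 kcal/mol: this step lies inside that span. What carries over to a next step computed alike is the barrier at B3LYP-D3(BJ)/def2-SVP plus the class's median, with an allowance of 2.2 kcal/mol, as an estimate of the barrier at ωB97M-V/def2-TZVP: of the steps counted, eight of ten or more bear that out. With nothing added this step's barriers at B3LYP-D3(BJ)/def2-SVP and at ωB97M-V/def2-TZVP lie 2.1 kcal/mol apart; the class's median added gives a sum of 62.6 kcal/mol, 1.1 kcal/mol away: within the allowance. This step belongs to the 80 steps counted.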